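`COC(=O)[N:3]=[N+:4]=[N-:7].C[C:8](C1OCCO1)=[CH2:2]`

The ring of five reacting atoms in which the bonds change at the transition state runs through N3, N4, N7, C8 and C2 in `COC(=O)[N:3]=[N+:4]=[N-:7].C[C:8](C1OCCO1)=[CH2:2]>>COC(=O)[N:3]1[N:4]=[N:7][C@:8](C)(C2OCCO2)[CH2:2]1`. Three of these atoms are the nitrogen chain of the azide, and two are the carbons of the alkene. Two bonds form, N3-C2 and N7-C8, and they close the ring. C2-C8 drops to a single bond, and so does N3-N4. The second member of the pair is `COC(=O)[N:3]=[N+:4]=[N-:7].COC(=O)C[C:8](C)=[CH2:2]>>COC(=O)C[C@@:8]1(C)[N:7]=[N:4][N:3](C(=O)OC)[CH2:2]1`.

The azide is the same in both reactions, and so is the methyl group on C8. What differs is the other substituent on C8. In one member it is a 1,3-dioxolan-2-yl group, joined through the ring carbon between its two oxygens. In the other it is a (methoxycarbonyl)methyl group, joined through its methylene carbon. The varied group therefore stands directly on an atom that gains a bond, and one atom away from the methylene end, C2.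

This exchange leaves several questions open. What does it do to the barrier? Does N7-C8, at the substituted carbon, stand at a different stage in the two transition states? And N3-C2, at the methylene end? Where does the step end in each case?

The energies come first. The level is ωB97M-V/def2-TZVP//B3LYP-D3(BJ)/def2-SVP in the gas phase, the energies are given in electronic energy and a barrier is counted from the separated molecules, unless something else is named. Across the pair, going from the (methoxycarbonyl)methyl member to the 1,3-dioxolan-2-yl member lowers the barrier in electronic energy above the separated molecules at ωB97M-V/def2-TZVP//B3LYP-D3(BJ)/def2-SVP in the gas phase by 1.1 kcal/mol, from 21.6 kcal/mol to 20.5 kcal/mol.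

The next matter is the transition states themselves, taken bond by bond. Bond orders are Wiberg bond orders in the IAO basis, at B3LYP-D3(BJ)/def2-SVP. N7-C8 is the bond made at the carbon that carries the group, and N3-C2 is the one made at the methylene end. For these two bonds and the evenness of their change, the two members are about the same in the mean share of their change in bond order that the two forming bonds have made, the share of its change in bond order that N3-C2 has made, the share of its change in bond order that N7-C8 has made and the synchronicity, all at the transition state. As for the position along the path, the transition state is early in both members.

The products remain. The reaction energy in electronic energy between the separate, relaxed molecules of the two sides at ωB97M-V/def2-TZVP//B3LYP-D3(BJ)/def2-SVP in the gas phase for the (methoxycarbonyl)methyl member, -33.8 kcal/mol, and that for the 1,3-dioxolan-2-yl member, -34.5 kcal/mol, are about the same. One further comparison returns to the barriers. The barrier in electronic energy above the separated molecules at B3LYP-D3(BJ)/def2-SVP in the gas phase for the (methoxycarbonyl)methyl member, 14.1 kcal/mol, and that for the 1,3-dioxolan-2-yl member, 13.2 kcal/mol, are about the same.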